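`C1CC(CNC(c2c([c:1]cc(OC)n2)N(C[CH:5]=[CH2:3])C(=O)c2ccnc3ccccc32)=O)C1`

A: At the transition state of this step, how far is C3 from C1, and what is the barrier? Here is the step as drawn: `C1CC(CNC(c2c([c:1]cc(OC)n2)N(C[CH:5]=[CH2:3])C(=O)c2ccnc3ccccc32)=O)C1>>c1(c[c:1]2c(c(n1)C(NCC1CCC1)=O)N(C[CH:5][CH2:3]2)C(=O)c1ccnc2ccccc12)OC`

B: Begin with the bonds. Which ones change?

A: One bond forms, C3-C1. C1 is the ring carbon that bears the radical in the reactant, and C3 is the terminal methylene carbon of the allyl group. C3-C5 falls to a single bond, and in the product the radical sits on C5.

B: What stands beside the reacting atoms?

A: One ring neighbour of C1 carries the nitrogen, and that nitrogen holds both the allyl group and an acyl group. The other neighbour is a ring carbon bearing hydrogen. The tether between C1 and C5 runs through that nitrogen.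

B: Then what kind of step is this?

A: The drawing shows a closure of a six-membered ring by an aryl radical onto an allyl group.

B: How long are the two bonds in question? Take the alkene bond in the reactant, then both at the transition state.

A: The reactant has a C3-C5 length of 1.32 Å in the path's first minimum. The transition state shows C3-C5 measuring 1.35 Å at the saddle point, with C3-C1 at 2.34 Å in the transition state. The product has C3-C1 of length 1.51 Å in the path's last minimum, with C3-C5 of length 1.49 Å at the product end.

B: And how high does the barrier lie?

A: For the energies, barriers count from the minimum at the start of the path, in gas-phase free energy (low modes after Grimme, 1 atm and 298 K). The neural network potential OrbMol v2 produced both geometries and energies. The closure has a barrier of 4.0 kcal/mol. The barrier rests on one starting conformer.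

B: Where does the step finish?

A: The calculation assigns it a reaction energy of -39.0 kcal/mol, between the two end minima. The potential was trained to match ωB97M-V/def2-TZVPD.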